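`N#CC[N:9]=[N+:1]=[N-:2].C[C:8](C)=[CH:3]C1CC1`

Five atoms make up the ring in which the bonds change: N9, N1 and N2 on one molecule, C3 and C8 on the other. Read from left to right, the reaction is `N#CC[N:9]=[N+:1]=[N-:2].C[C:8](C)=[CH:3]C1CC1>>C[C:8]1(C)[N:2]=[N:1][N:9](CC#N)[C@H:3]1C1CC1`. As drawn, from left to right, this step is a 1,3-dipolar cycloaddition of an azide to an alkene. In the first reactant, `N#CC[N:9]=[N+:1]=[N-:2]`, three nitrogens stand in a row: N9 carries a methylene group that is joined to the cyano group, N1 is the middle atom with a formal positive charge, and N2 is the terminal atom with a formal negative charge. In the second reactant, `C[C:8](C)=[CH:3]C1CC1`, a double bond links C8, which bears two methyl groups, to C3, which bears one hydrogen and a cyclopropyl ring. Two bonds form, N9-C3 and N2-C8, and each joins an end of the nitrogen row to a carbon of the double bond. They close the five-membered ring of `C[C:8]1(C)[N:2]=[N:1][N:9](CC#N)[C@H:3]1C1CC1`, which carries no formal charges; C8 keeps its two methyl groups, C3 its cyclopropyl ring and N9 its methylene group with the cyano group. C3-C8 drops to a single bond, and N9-N1 drops to a single bond as well. N1-N2 is drawn double on both sides of the arrow.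

To follow these changes along the path, two conventions are needed. Unless something else is named, barriers are counted from the complex of the two partners and given in electronic energy, in the gas phase, at B3LYP-D3(BJ)/def2-SVP. By bond order is meant the Wiberg bond order in the IAO basis, by charge the IAO charge. Along the path the bonds change in one stage. The atoms to look at are N9 and C3, which share one forming bond, and N2 and C8, which share the other: at 23% of the stretch of the path in which the bonds change, the electronic energy at B3LYP-D3(BJ)/def2-SVP in the gas phase is 17.1 kcal/mol above the complex of the two partners, with N9-C3 at 2.39 Å (bond order 0.15), N2-C8 at 2.31 Å (0.18). Where does the transition state lie? The transition state comes at 38% of the stretch of the path in which the bonds change. How far have the two forming bonds come at that point? The two forming bonds have made 32% of their change in bond order at the transition state, on average: by that measure (under 40% early, over 60% late) it is early; where it lies on the way, in per cent of the stretch, is another measure. How high is that point? The calculation gives a barrier that comes to 18.9 kcal/mol in electronic energy above the complex of the two partners at B3LYP-D3(BJ)/def2-SVP in the gas phase. Beside it stands a barrier that comes to 23.6 kcal/mol in electronic energy above the complex of the two partners at ωB97M-V/def2-TZVP//B3LYP-D3(BJ)/def2-SVP in the gas phase. Back to the same two pairs of atoms, N9 with C3 and N2 with C8: at 48% of the stretch of the path in which the bonds change, the electronic energy at B3LYP-D3(BJ)/def2-SVP in the gas phase is 17.9 kcal/mol above the complex of the two partners, with N9-C3 at 2.16 Å (bond order 0.37), N2-C8 at 2.02 Å (0.46). The point at 48% of that stretch is not the path's end: its energy stands 42.4 kcal/mol above the minimum at the product end of the path. For the step as drawn, the computed path has a -24.5 kcal/mol reaction energy in electronic energy between the minima at the two ends of the path at B3LYP-D3(BJ)/def2-SVP in the gas phase.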